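Two bonds have to be made and two broken in `[BH3-:1][NH3+:3].C[Si](C)(C)C[C:7](C)=[O:9]>>[BH2:1][NH2:3].C[Si](C)(C)C[C@@H:7](C)[OH:9]`: H3-O9 and H1-C7 form, H3-N3 and B1-H1 break.

As drawn, from left to right, this step is a transfer of two hydrogens from an amine borane to a carbonyl group.

On the left, B1 and N3 are joined to each other, with a formal minus charge on B1 and a formal plus charge on N3. H1 is bonded to B1 and H3 to N3. In the ketone, C7 bears a methyl group and a methylene group joined to the silicon of the trimethylsilyl group, and O9 is doubly bonded to C7. On the right, the formal charges are gone, B1 keeps two hydrogens and N3 keeps two. C7-O9 drops to a single bond, with the former H1 now on C7 and the former H3 on O9. The silicon end of the ketone is untouched, so the whole change lies at these atoms.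

The saddle point and the minima on both sides were optimised at B3LYP-D3(BJ)/def2-SVP, in the gas phase. Every other level in this text is a single point on those geometries. What barrier does the level of the geometry give, and what do the other levels give for the same structures?

For the energies, barriers are counted from the separated molecules; unless something else is named they are given in electronic energy, in the gas phase, at B3LYP-D3(BJ)/def2-SVP. The calculation finds a barrier of 2.6 kcal/mol in electronic energy above the separated molecules at B3LYP-D3(BJ)/def2-SVP in the gas phase.

The single points begin with the two levels that share a basis set. The first of them gives a barrier of 12.3 kcal/mol in electronic energy above the separated molecules at B3LYP/6-31G(d)//B3LYP-D3(BJ)/def2-SVP in the gas phase. The second gives a barrier of 6.3 kcal/mol in electronic energy above the separated molecules at M06-2X/6-31G(d)//B3LYP-D3(BJ)/def2-SVP in the gas phase.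

Two levels remain. The third single point yields a barrier of 4.3 kcal/mol in electronic energy above the separated molecules at PBE0-D3(BJ)/def2-TZVP//B3LYP-D3(BJ)/def2-SVP in the gas phase. The fourth yields a barrier of 4.4 kcal/mol in electronic energy above the separated molecules at ωB97X-D/def2-SVP//B3LYP-D3(BJ)/def2-SVP in the gas phase.

What lies between the two sides of the reaction at each level? The sequence opens with a reaction energy in electronic energy between the separate, relaxed molecules of the two sides at B3LYP-D3(BJ)/def2-SVP in the gas phase that comes to -15.3 kcal/mol. Next stands a reaction energy in electronic energy between the separate, relaxed molecules of the two sides at B3LYP/6-31G(d)//B3LYP-D3(BJ)/def2-SVP in the gas phase that comes to -12.2 kcal/mol. Then comes a reaction energy in electronic energy between the separate, relaxed molecules of the two sides at M06-2X/6-31G(d)//B3LYP-D3(BJ)/def2-SVP in the gas phase that comes to -15.3 kcal/mol. After that the calculation has a reaction energy in electronic energy between the separate, relaxed molecules of the two sides at PBE0-D3(BJ)/def2-TZVP//B3LYP-D3(BJ)/def2-SVP in the gas phase that comes to -14.7 kcal/mol. The last entry is a reaction energy in electronic energy between the separate, relaxed molecules of the two sides at ωB97X-D/def2-SVP//B3LYP-D3(BJ)/def2-SVP in the gas phase that comes to -16.8 kcal/mol.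

How far, then, does each single-point barrier stand from the barrier at the level of the geometry, and in which direction? Taking the levels in the same order, going from B3LYP-D3(BJ)/def2-SVP to B3LYP/6-31G(d)//B3LYP-D3(BJ)/def2-SVP, in electronic energy in the gas phase, raises the barrier, counted from the separated molecules, by 9.6 kcal/mol. Next in that order, going from B3LYP-D3(BJ)/def2-SVP to M06-2X/6-31G(d)//B3LYP-D3(BJ)/def2-SVP, in electronic energy in the gas phase, raises the barrier, counted from the separated molecules, by 3.7 kcal/mol. For the third single point, going from B3LYP-D3(BJ)/def2-SVP to PBE0-D3(BJ)/def2-TZVP//B3LYP-D3(BJ)/def2-SVP, in electronic energy in the gas phase, raises the barrier, counted from the separated molecules, by 1.6 kcal/mol. For the fourth, going from B3LYP-D3(BJ)/def2-SVP to ωB97X-D/def2-SVP//B3LYP-D3(BJ)/def2-SVP, in electronic energy in the gas phase, raises the barrier, counted from the separated molecules, by 1.8 kcal/mol.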